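Which atoms carry a label, and what is each in its molecule as drawn? The first reaction is `Cc1[cH:13][cH:12][c:7](C)[nH:11]1>>CC1=[C-:13][CH2:12][C+:7](C)[NH:11]1`. Its starting molecule is a pyrrole with two methyl groups: a five-membered ring of four carbons and one nitrogen, with a methyl group on each carbon next to the nitrogen. N11 is that ring nitrogen, and it bears a hydrogen on both sides of the arrow. C7 is one of the two methyl-bearing ring carbons, bonded to N11 on one side and to C12 on the other. C12 and C13 are the two ring carbons that bear no methyl group; they are bonded to each other, and each has one hydrogen at the start. H13 is the hydrogen on C13. The other methyl-bearing carbon, the neighbour of C13, has no label.

What has to change to reach the right-hand side? C13-H13 breaks and C12-H13 forms. H13 passes from one ring carbon to its neighbour. At the end C12 is a methylene carbon with two hydrogens. C13 has no hydrogen and is drawn with a negative formal charge and a double bond to the unlabelled methyl-bearing carbon. C7 is drawn with a positive formal charge, between C12 and N11. The ring is still there, made of the same five atoms. The two formal charges are new; the starting molecule is drawn with none.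

The second reaction is `C[O:8][C:9](C)(C)[CH2:1][N:2](C)N>>C[O:8][CH2:1][C:9](C)(C)[N:2](C)N`. Its molecule is an open chain. C9 is a carbon with four neighbours other than hydrogen: two methyl groups, O8 and C1. O8 is the oxygen of a methoxy group. C1 is a methylene carbon that links C9 to N2. N2 is a nitrogen that bears a methyl group and an amino group, the inner nitrogen of a hydrazine unit.

What has to change here? C9-O8 breaks and C1-N2 breaks; C1-O8 forms and C9-N2 forms. The methoxy group and the hydrazine nitrogen trade places on two neighbouring carbons. At the transition state the reacting atoms form a ring of four atoms. At the end C1 is a methylene carbon that bears the methoxy oxygen, and C9 bears N2 beside its two methyl groups. The drawing has no formal charge on either side.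

Where are the two alike, read off the drawings? In each, what moves goes from one carbon to the carbon next to it, and the atoms on the right are the atoms on the left, joined differently. Each molecule has methyl groups that take no part, and each has a nitrogen among its named atoms. Where are they unlike? The first reaction has a ring on both sides of its arrow, the second reaction a chain. The first reaction moves a single atom; the second reaction moves two groups in opposite directions. The first reaction ends with two formal charges, the second reaction with none. The second molecule holds an oxygen and a nitrogen-nitrogen bond, and the first molecule has neither. N11 keeps all its neighbours. N2 exchanges its carbon neighbour, C1 at the start and C9 at the end.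

On the count of molecules and the part of hydrogen, one or more of the bonds that form or break in the first reaction end at a hydrogen atom, in the second reaction none does; both start from one molecule and end as one.

From which point is a barrier counted, and by which method? Each barrier is counted from the minimum at the reactant end of the path; all stand at ωB97M-V/def2-TZVP on geometries from B3LYP-D3(BJ)/def2-SVP in the gas phase. Where do the terms beyond the electronic energy come from? The frequencies at B3LYP-D3(BJ)/def2-SVP give the zero-point and thermal terms; the temperature is 298.15 K. How high is each barrier, kind of energy by kind of energy? For the first reaction, in kcal/mol: 82.6 in electronic energy, 79.2 with zero-point energy, 79.2 as an enthalpy, 78.6 as a free energy (harmonic, 1 atm), 78.8 as a free energy (low modes after Grimme, 1 M). The barrier of the second reaction, kind by kind, in kcal/mol: 78.7 (electronic energy), 74.8 (with zero-point energy), 75.3 (enthalpy), 74.8 (free energy, harmonic, 1 atm), 74.2 (free energy, low modes after Grimme, 1 M).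

What does zero-point energy do to each barrier? In the calculation, zero-point energy shifts the second reaction's barrier by -3.9 kcal/mol and the first reaction's by -3.4 kcal/mol; 0.5 kcal/mol lies between the two steps, and the lower one is the second reaction's. What does the step from enthalpy to free energy do? By the same frequencies, going from enthalpy to free energy (harmonic, 1 atm) moves the first reaction's barrier by -0.6 kcal/mol and the second's by -0.5 kcal/mol: about the same step in both. How does each zero-point step stand among other computed reactions of its kind? Among its own group, -3.4 kcal/mol is the first reaction's zero-point step; the 2,900 computed reactions from one molecule with a hydrogen among the atoms whose bonds form or break have a median of -3.7 kcal/mol, with the first tenth at -5.5 kcal/mol and the last at -2.6 kcal/mol: it lies between the two tenths. Among the other group, -3.9 kcal/mol is the second reaction's zero-point step; the 4,051 computed reactions from one molecule with no hydrogen among the atoms whose bonds form or break have a median of -1.8 kcal/mol, with the first tenth at -3.3 kcal/mol and the last at -0.8 kcal/mol: it lies below the first. What happens where the standard state changes? A move of the standard state from 1 atm to 1 M changes neither free-energy barrier: one species goes in and one saddle point comes out in each reaction. What lies between the two barriers at either end of the ladder? Side by side, the first reaction's barrier less the second's is +3.9 kcal/mol in electronic energy and +4.6 kcal/mol in free energy (low modes after Grimme, 1 M): the gap moves by less than 1.0 kcal/mol. How does this pair stand among pairs of its kind? Against the run of pairs of this kind, of which 81 in 100 show it, the reaction with a hydrogen among the atoms whose bonds form or break does not have the lower zero-point step.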